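Student: How high is the barrier when these two molecules close a ring, and what does the transition state look like?

Let us begin with what a forecaster thought who saw only the drawn structures and no number. The forecaster pictured a cycloaddition in which both new bonds would be made in a single event. It reasoned that the ethylthio group should push electron density into the four-carbon chain. The forecaster thought that this push would enlarge the frontier coefficient at the unsubstituted end of the chain. It reasoned that the nitroso partner should be strongly electrophilic, and that its largest acceptor coefficient should sit on nitrogen. The forecaster concluded that carbon and nitrogen would be the best-matched pair, so it expected a short contact there. The contact from oxygen to the sulfur-bearing carbon was expected to be considerably longer. For the barrier, the forecaster argued that the nitrogen-oxygen double bond should be weak and reactive toward such a chain. It expected the sulfur substituent to bring the barrier down further through a smaller frontier gap. The forecaster assumed a strongly exothermic reaction with a low barrier, so it expected the saddle point to come early along the path.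

Now to the molecules themselves. The whole change reads `CCS/[CH:7]=[CH:2]/[CH:4]=[CH2:3].C[N:8]=[O:9]>>CCS[C@@H:7]1[CH:2]=[CH:4][CH2:3][N:8](C)[O:9]1`. To fix the names, partner A is `[CH2:3]=[CH:4]/[CH:2]=[CH:7]/SCC`, which bears C2, C3, C4 and C7, and partner B is `C[N:8]=[O:9]`, which bears N8 and O9. Reading the drawing, C3-N8 forms and C7-O9 forms. C3-C4 drops to a single bond, and C2-C7 drops to a single bond. C4-C2 rises to a double bond. N8-O9 drops to a single bond. The product `CCS[C@@H]1C=CCN(C)O1` is a six-membered ring that holds nitrogen and oxygen side by side, with the ethylthio group on the carbon next to oxygen. At the transition state the reacting atoms form a ring of six atoms, and the arrangement is endo.

The geometry comes next, one new bond at a time. The optimised saddle point has C3-N8 at 1.95 Å at the transition state. For this carbon-nitrogen contact, the forecast of 2.05 Å for C3-N8 came out 0.10 Å too long, which counts as a hit. At the other end of the chain the same structure shows C7-O9 at 2.65 Å. The forecast of 2.50 Å for C7-O9 came out 0.15 Å too short, which counts as a hit. For scale, the finished ring has C3-N8 at 1.45 Å at the product end of the path and C7-O9 at 1.42 Å.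

Lengths tell where the atoms are; how much bonding there is between them is another question. A word on terms: by bond order is meant the Wiberg bond order in the IAO basis, by charge the IAO charge, at B3LYP-D3(BJ)/def2-SVP. In the calculation, C3-N8 has made 43% of its change in bond order at the transition state, and C7-O9 has made 12% of its change in bond order. Over both of them, the two forming bonds have made 27% of their change in bond order on average. On where the saddle point lies, the blind forecast that the transition state would be early holds: the saddle point is early. As for the course of the whole path, the path runs in two stages through a single transition state, with no minimum between them.

You also asked for the height, and an energy needs a convention. It is this: unless something else is named, an energy here is an electronic energy at ωB97M-V/def2-TZVP on geometries from B3LYP-D3(BJ)/def2-SVP in the gas phase, and a barrier is counted from the separated molecules. Across the ring closure the computed energies show a -35.4 kcal/mol reaction energy in electronic energy between the separate, relaxed molecules of the two sides at ωB97M-V/def2-TZVP//B3LYP-D3(BJ)/def2-SVP in the gas phase. The climb to the saddle point depends on the functional and the basis: the barrier in electronic energy above the separated molecules in the gas phase, always with the saddle point and the minima on both sides as optimised at B3LYP-D3(BJ)/def2-SVP, comes to 0.6 kcal/mol at B3LYP-D3(BJ)/def2-SVP, 5.1 kcal/mol at B3LYP-D3(BJ)/def2-TZVP, 10.1 kcal/mol at M06-2X/def2-TZVP, 0.4 kcal/mol at PBE0-D3(BJ)/def2-SVP and 11.3 kcal/mol at ωB97M-V/def2-TZVP. With that final value in view, the blind forecast of 12.5 kcal/mol for the barrier in electronic energy above the separated molecules at ωB97M-V/def2-TZVP//B3LYP-D3(BJ)/def2-SVP in the gas phase came out 1.2 kcal/mol too high, which counts as a hit.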